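`N[C:13](C/[C:6](N)=[C:4](/N)O)=[O:2]` is the starting structure of the first reaction, and `[H]/[N:3]=[NH+:9]/[CH2-:11]` with `O=[C:7](O)[CH3:8]` are the two starting structures of the second reaction.

The first reaction begins from one open chain. At one end stands a primary amide: the carbonyl carbon C13 carries an amino group and is doubly bonded to the oxygen O2. A methylene group links C13 to C6. C6 bears an amino group and is doubly bonded to C4, and C4 bears a second amino group of the alkene part and a hydroxyl group. The chain holds two double bonds, one between carbon and oxygen and one between two carbons, with the methylene carbon between them, and every atom in it is neutral as drawn. The product is `N[C:13]12C[C:6]1(N)[C:4](N)(O)[O:2]2`. C13-C6 forms and C4-O2 forms. C4-C6 drops to a single bond, and C13-O2 drops to a single bond. Two bonds form and none breaks. The product is bicyclic: a three-membered ring of carbons and a four-membered ring that contains one oxygen share one edge. The shared edge is C13-C6, the new bond between the former carbonyl carbon and the former alkene carbon. All three amino groups and the hydroxyl group are carried through on their carbons; what is new is the pair of rings, and what has gone is the pair of double bonds. At the transition state the reacting atoms form a ring of four atoms: C13, C6, C4 and O2.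

The second reaction begins from two molecules. One is a chain of three heavy atoms: N3 carries one hydrogen and is doubly bonded to N9; N9 carries a hydrogen and a formal positive charge; and the methylene carbon C11, singly bonded to N9, carries a formal negative charge. The other is acetic acid, in which the methyl carbon C8 sits on the carboxyl carbon C7. The product is `O=[C:7](O)[NH:3][NH:9][CH2:11][CH3:8]`. C11-C8 forms and N3-C7 forms, and C8-C7 breaks. N3-N9 drops to a single bond. In effect the three-atom chain is inserted between the methyl group and the carboxyl group of the acid: the methyl carbon ends on C11 and makes an ethyl group, the carboxyl carbon ends on N3, and the two nitrogens, each with one hydrogen, lie between them. The formal charges of the start are gone, the product is one open chain with no ring, and its carboxyl group now hangs on nitrogen where it hung on carbon. At the transition state the reacting atoms form a ring of five atoms: N3, N9, C11, C8 and C7.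

Read off the drawings, the two reactions are alike in several respects. In each, two bonds form; in each, a carbon that is doubly bonded to oxygen takes a new partner; in each, a double bond of the start is drawn single at the end; and in each the reacting atoms close a ring at the transition state. They differ in much else. The first reaction breaks no bond and leaves two rings, whereas the second reaction breaks a carbon-carbon bond and leaves an open chain. The first reaction turns its carbonyl group into a ring ether linkage, whereas the carbonyl group of the acid is kept in the second reaction. The starting chain of the first reaction is neutral at every atom; the three-atom partner of the second reaction carries a pair of opposite formal charges. The comparison is of two whole cases, each taken with all of its features.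

On the count of molecules that go in, the second reaction starts from two molecules, the first reaction from one; in neither is a hydrogen among the atoms whose bonds form or break. The level is ωB97M-V/def2-TZVP on geometries from B3LYP-D3(BJ)/def2-SVP in the gas phase throughout; the first reaction's barriers are counted from the minimum at the reactant end of the path, the second's from the separated molecules. Zero-point and thermal terms come from a frequency calculation at B3LYP-D3(BJ)/def2-SVP, at 298.15 K. For the first reaction, in kcal/mol: 56.8 in electronic energy, 56.1 with zero-point energy, 55.3 as an enthalpy, 57.7 as a free energy (harmonic, 1 atm), 57.2 as a free energy (low modes after Grimme, 1 M). For the second reaction, in kcal/mol: 50.7 in electronic energy, 51.4 with zero-point energy, 50.5 as an enthalpy, 63.9 as a free energy (harmonic, 1 atm), 62.1 as a free energy (low modes after Grimme, 1 M). From 1 atm to 1 M: the second reaction's free-energy barrier, in which two molecules become one saddle point, falls by 1.9 kcal/mol at 298.15 K (RT ln 24.46); the first reaction's, in which one species goes in, stays as it is. What is left of the last step once the standard state is set aside, -0.5 in the first reaction and +0.1 kcal/mol in the second, is the low modes' treatment after Grimme.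

Between the ring closure of the one molecule and the insertion that joins two, the calculation finds that in electronic energy the first reaction's barrier is the higher by 6.1 kcal/mol; in free energy (low modes after Grimme, 1 M) the second reaction's is, by 4.9 kcal/mol: the order has turned round. For the amide that closes onto its own double bond, among the 2,894 reactions from one molecule, with no hydrogen among the atoms whose bonds form or break, whose changing bonds close a ring of four, the step from enthalpy to free energy (harmonic, 1 atm) has a median of +0.8 and its first and last tenth at -0.8 and +1.9 kcal/mol: the first reaction's, +2.4 kcal/mol, lies above the last. Where acetic acid meets the three-atom chain, the second reaction's step from enthalpy to free energy (harmonic, 1 atm), +13.4 kcal/mol, lies between the first and the last tenth of the 2,807 reactions from two molecules: median +12.4, first and last tenth +10.6 and +13.9 kcal/mol. With one molecule going in on one side and two on the other, from enthalpy to free energy (harmonic, 1 atm) the second reaction's barrier shifts by +13.4 and the first reaction's by +2.4 kcal/mol; 11.0 kcal/mol lies between the two steps, and the higher one is the second reaction's. The amide chain is one molecule and is still one structure at its saddle point: The first reaction's step from enthalpy to free energy (harmonic, 1 atm), +2.4 kcal/mol, by its parts: 0.0 from translation, +0.2 from rotation, +2.2 kcal/mol from vibrations. Acetic acid and the three-atom chain, two molecules at the start, are one structure at the saddle point: Of the second reaction's step of +13.4 kcal/mol from enthalpy to free energy (harmonic, 1 atm), translation gives +10.6, rotation +5.4, the vibrations -2.6 kcal/mol. Across the closure of one molecule and the joining of two, of the two steps from enthalpy to free energy, the motion of whole molecules (translation and rotation) gives +16.0 in the second reaction and +0.2 kcal/mol in the first reaction: in the second reaction the vibrations give back a part of what the lost motion costs. Counted over computed pairs, as in 100 of 100 pairs of this kind, the reaction from two molecules has the higher step from enthalpy to free energy. At the saddle point the two partners are one structure: what were free motions of two whole molecules are vibrations of one; that costs entropy, and so free energy at 298.15 K.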